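Let us begin at the reactant end of the path, where every bond still stands as drawn on the left of the board. Here is the step: `FC(F)(F)[C:7]#[N+:3][S-:6].COC[C:2](c1ncco1)=[O:8]>>COC[C@@:2]1(c2ncco2)[C:7](C(F)(F)F)=[N:3][S:6][O:8]1`. As drawn, from left to right, this step is a 1,3-dipolar cycloaddition of a nitrile sulfide to a carbonyl group. This way round is computed here as a rival to the other one; whether partners of these two kinds take it in an experiment is not said here.

We read the left side atom by atom. One partner is a short chain: a trifluoromethyl group on C7, a triple bond from C7 to N3, and S6 bonded to N3. N3 carries a formal positive charge and S6 a formal negative charge. In the other partner, C2 is the carbonyl carbon, double-bonded to O8, and it bears a methoxymethyl group and a ring. That ring has five members, one nitrogen and one oxygen among them, and it is drawn alike on both sides.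

The right side of the board holds a second five-membered ring, the new one. Walking round it, we meet C2, C7, N3, S6 and O8. Two bonds form: C7-C2 and S6-O8. C2-O8 drops to a single bond. C7-N3, triple on the left, stands double on the right. Now we count neighbours: C2 has three on the left and four on the right, C7 has two and three, S6 has one and two, O8 has one and two. The formal charges on N3 and S6 are gone from the drawing on the right, and C2 is drawn as a stereocentre there.

That is what the drawings give us, and from here on we need the calculation. Two conventions go up in the corner of the board. By bond order is meant the Wiberg bond order in the IAO basis, by charge the IAO charge. The level is B3LYP-D3(BJ)/def2-SVP in the gas phase and the energies are given in electronic energy, unless something else is named; a barrier is counted from the complex of the two partners. The path has a single stage.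

Our eyes go to the pairs C7-C2 and S6-O8: 26% into the stretch of the path in which the bonds change, the electronic energy at B3LYP-D3(BJ)/def2-SVP in the gas phase stands at 11.6 kcal/mol above the complex of the two partners; C7-C2 is 2.36 Å long (bond order 0.13), S6-O8 is 2.57 Å long (0.10).

Where does the transition state lie? The transition state comes at 53% of the stretch of the path in which the bonds change. And how high does it stand? The calculation gives a barrier of 17.3 kcal/mol in electronic energy above the complex of the two partners at B3LYP-D3(BJ)/def2-SVP in the gas phase. Beside it we write a barrier of 15.4 kcal/mol in electronic energy above the complex of the two partners at ωB97M-V/def2-TZVP//B3LYP-D3(BJ)/def2-SVP in the gas phase. How far have the two forming bonds come at that saddle point? The two forming bonds have made 41% of their change in bond order at the transition state, on average: by that measure (under 40% early, over 60% late) it is central; where it lies on the way, in per cent of the stretch, is another measure.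

Back to C7 and C2, and to S6 and O8: 76% into the stretch of the path in which the bonds change, the electronic energy at B3LYP-D3(BJ)/def2-SVP in the gas phase stands at 8.4 kcal/mol above the complex of the two partners; C7-C2 is 1.71 Å long (bond order 0.79), S6-O8 is 2.13 Å long (0.61).

At 76% of that stretch the path is not yet at its end: the energy there lies 23.0 kcal/mol above the minimum at the product end of the path. The step carries a -14.6 kcal/mol reaction energy in electronic energy between the minima at the two ends of the path at B3LYP-D3(BJ)/def2-SVP in the gas phase. With the geometries unchanged, a better level, ωB97M-V/def2-TZVP, gives this step a reaction energy of -30.8 kcal/mol.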